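`CC(=O)c1ccc([C:2]2=[C:7](Cl)[C:6](=[O:1])[C:3](=[O:8])[O:5]2)cc1>>CC(=O)c1ccc([C:2]([C:7](Cl)=[C:6]=[O:1])=[O:5])cc1.[C-:3]#[O+:8]`

`Cl[C:7]1=[C:2](Br)[O:5][C:3](=[O:8])[C:6]1=[O:1]>>[O+:8]#[C-:3].Cl[C:7]([C:2](Br)=[O:5])=[C:6]=[O:1]`

Read from left to right, both reactions drawn here are of one class: each is a loss of carbon monoxide from a furan-2,3-dione to an alpha-oxoketene.

What stays the same in the 4-acetylphenyl member and the bromo member is the whole reacting frame. Each starts from a five-membered ring of C2, C7, C6, C3 and O5. O5 is the ring oxygen, bonded to C2 and to C3. C3 carries the carbonyl oxygen O8, C6 carries the carbonyl oxygen O1, C7 bears chlorine, and C2 and C7 are joined by the ring's double bond. In both members two bonds break, O5-C3 and C3-C6, and none forms. Both of these bonds end at C3, and the ring opens. O5-C2 rises to a double bond, C7-C2 drops to a single bond, C6-C7 rises to a double bond, and C3-O8 rises to a triple bond.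

The one group that is changed stands on C2. In the 4-acetylphenyl member, a benzene ring is bonded to C2 and carries an acetyl group at the opposite ring position; in the bromo member, C2 bears a bromine atom. Neither breaking bond ends at C2, which lies next to O5, one end of O5-C3.

Each member gives two products. One is carbon monoxide, made up of C3 and O8. The other is an open-chain alpha-oxoketene, in which C6 and O1 are the ketene end, C7 bears the chlorine, and C2 is a carbonyl carbon with O5 and the changed group.

The level and the medium stay the same throughout: B3LYP-D3(BJ)/def2-SVP, in the gas phase; no structure is optimised anew for the other kind of energy: geometries and harmonic frequencies are those of B3LYP-D3(BJ)/def2-SVP; at 1.0 kcal/mol or less a gap counts as too close to call; either member's barrier starts from the reactant at its lowest located minimum; a zero-point-corrected energy holds the electronic energy and the zero-point energy of the harmonic vibrations.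

In electronic energy one finds a barrier of 35.0 kcal/mol for the 4-acetylphenyl member and of 21.7 kcal/mol for the bromo member: the bromo member has the lower one, by 13.3 kcal/mol.

In the zero-point-corrected energy, the 4-acetylphenyl member has a barrier of 32.0 kcal/mol and the bromo member one of 19.0 kcal/mol: the two lie 13.0 kcal/mol apart, and the bromo member has the lower barrier.

The 4-acetylphenyl member's barrier moves by -3.0 kcal/mol from electronic energy to the zero-point-corrected energy, the bromo member's by -2.7 kcal/mol: the gap (the bromo member's barrier less the 4-acetylphenyl member's) goes from -13.3 kcal/mol to -13.0 kcal/mol and so moves by 0.3 kcal/mol.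

For the 345 pairs counted in this class, which 238 reactions make up, the sizes of the moves have these medians: 2.8 kcal/mol for a barrier, 0.1 kcal/mol for a gap; for eight of ten gaps the move is 0.2 kcal/mol or less; where the gap is called in electronic energy, in 196 pairs, the order holds in the zero-point-corrected energy in 191, turns in none and is too close to call in 5; this pair is one of those counted.

Should a further pair of this class come up, carry the gap over from electronic energy to the zero-point-corrected energy unchanged and allow 0.2 kcal/mol, which covers eight cases of ten; a barrier by itself moves by 2.8 kcal/mol in the median, at least twice as far as a gap (0.1 kcal/mol); these numbers leave aside how near the harmonic treatment comes to the truth.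

Here the gap moves by 0.3 kcal/mol and so lies beyond the 0.2 kcal/mol that eight of ten keep; and the order stands: the lower barrier is the bromo member's in electronic energy and in the zero-point-corrected energy.

How often such an estimate holds was counted on some computed cases of the class; for further cases it may hold less often.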